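Two bonds have to be made in `C1CC1[N+:9](=[CH2:6])[O-:1].C/[N:8]=[CH:2]/CC(F)F>>C[N:8]1[O:1][N:9](C2CC2)[CH2:6][C@H:2]1CC(F)F`: C6-C2 and O1-N8. As drawn, from left to right, this step is a 1,3-dipolar cycloaddition of a nitrone to an imine. This way round is one of two ways in which these two partners could add; calculation alone does not settle which way such partners take in an experiment. Partner A is `[CH2:6]=[N+:9]([O-:1])C1CC1`, which bears O1, C6 and N9, and partner B is `C/[N:8]=[CH:2]/CC(F)F`, which bears C2 and N8. C6-N9 and C2-N8 each drop to a single bond. The two molecules end up as one five-membered ring. Around the reacting atoms, N9 carries the cyclopropyl group, N8 a methyl group and C2 a difluoroethyl chain, while C6 is a plain methylene end.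

Several things are open. Do the two new bonds close along a single stage of the path, or does an intermediate sit between them? Which of them gets going sooner? Which partner gives electrons to the other, and what does it cost to bend each one into shape? How high is the climb, and where does the step end?

The exo saddle point found in the calculation has a single imaginary frequency of 409i cm-1, and the new bonds stand there at 1.88 Å for C6-C2 and 2.23 Å for O1-N8 at the transition state. For comparison, the finished ring has C6-C2 at 1.55 Å at the product end of the path and O1-N8 at 1.52 Å. The charges are IAO charges and the bond orders are of Wiberg's kind, in the IAO basis, at B3LYP-D3(BJ)/def2-SVP. How far has each new bond come? The saddle point carries C6-C2 with a bond order of 0.56 at the transition state and O1-N8 with a bond order of 0.30. Counted over the whole path, C6-C2 has made 59% of its change in bond order, and O1-N8 has made 35% of its change in bond order. As for the sequence, along the path C6-C2 changes before O1-N8. For the shape of the path, the path has a single stage, and the saddle point is central.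

Now the flow of charge between the partners: partner A has given up 0.11 e of charge at the transition state, and partner B has taken up 0.11 e of charge at the transition state. On the orbital side, the gap from the HOMO of partner B to the LUMO of partner A at B3LYP-D3(BJ)/def2-SVP, 6.4 eV, is larger than the gap from the HOMO of partner A to the LUMO of partner B at B3LYP-D3(BJ)/def2-SVP, 5.7 eV.

Next comes the cost of bending. Energies are given in electronic energy at ωB97M-V/def2-TZVP//B3LYP-D3(BJ)/def2-SVP in the gas phase and a barrier is counted from the separated molecules, unless something else is named. In this step, the electronic distortion energy of partner B at B3LYP-D3(BJ)/def2-SVP in the gas phase, 15.8 kcal/mol, is smaller than that of partner A, 18.0 kcal/mol. Set against that cost is an electronic interaction energy of -20.8 kcal/mol between the two distorted partners at the transition state at B3LYP-D3(BJ)/def2-SVP in the gas phase. For the climb itself, the calculation gives a barrier of 20.2 kcal/mol above the separated molecules, in electronic energy at ωB97M-V/def2-TZVP//B3LYP-D3(BJ)/def2-SVP in the gas phase. The step closes with a -2.9 kcal/mol reaction energy between the separate, relaxed molecules of the two sides, in electronic energy at ωB97M-V/def2-TZVP//B3LYP-D3(BJ)/def2-SVP in the gas phase.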